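Two bonds have to break in `C[Si](C)(C)Oc1cccc(-[c:7]2[n:4][s:3][c:9](=O)[o:1]2)c1>>C[Si](C)(C)Oc1cccc([C:7]#[N+:4][S-:3])c1.O=[C:9]=[O:1]`: C7-O1 and S3-C9.

The step drawn here, read from left to right, is a loss of carbon dioxide from a 1,3,4-oxathiazol-2-one to a nitrile sulfide.

What is the starting molecule? The reactant, `C[Si](C)(C)Oc1cccc(-[c:7]2[n:4][s:3][c:9](=O)[o:1]2)c1`, holds a five-membered ring whose atoms run C7, N4, S3, C9, O1 and back to C7. Its three heteroatoms are O1, S3 and N4. C9 carries a carbonyl oxygen outside the ring. C7 carries a benzene ring, and that benzene ring bears a trimethylsilyloxy group in the meta position to the carbon that holds C7.

What comes out at the other end? Two separate molecules stand there. One is the nitrile sulfide `C[Si](C)(C)Oc1cccc([C:7]#[N+:4][S-:3])c1`, an open chain of C7, N4 and S3, with a formal positive charge on N4 and a formal negative charge on S3. The other is `O=[C:9]=[O:1]`, made of C9, O1 and the former carbonyl oxygen.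

What becomes of each bond of the ring? C7-O1 breaks, and O1 stays with C9. S3-C9 breaks, and S3 stays with N4. These two breaks cut the ring into the two products. C9-O1 rises to a double bond. C7-N4 rises to a triple bond. The bond between nitrogen and sulfur remains in the chain as drawn, and no bond forms between atoms that were apart in the reactant.

What stands at the atoms that react? On C7 stands the benzene ring, which stays attached in the nitrile sulfide. On C9 stands the carbonyl oxygen, which stays attached in carbon dioxide. N4, S3 and O1 carry no substituent on either side of the arrow. The oxygen of the trimethylsilyloxy group stands on a benzene carbon two ring bonds from the carbon that holds C7, and the silicon behind it bears three methyl groups. That whole group is drawn alike in reactant and product.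

How far along its path does the saddle point of this step lie?

Counted from the minimum at the reactant end of the path, the energies are electronic, at B3LYP-D3(BJ)/def2-SVP in the gas phase; how far a bond has come is measured by the share made of its change in Wiberg bond order from end to end of the path. The step has a barrier of 32.4 kcal/mol and a reaction energy of +7.1 kcal/mol. The saddle point has C7-O1 at 2.07 Å (bond order 0.27) and S3-C9 at 2.15 Å (bond order 0.56).

The 44 steps of its class, computed alike, have a median of 62% for how far the two breaking bonds have come at the saddle point, and eight of ten lie between 61% and 63%; here it is 60% on the mean: this step lies at the lower edge of that span, within a point of its end. These steps split at their median reaction energy, +8.6 kcal/mol: the less uphill half has its saddle points at a median of 62%, the other half at 62%: within a point of each other: in this class the two halves do not part; this step is of the less uphill half. Its class beside two others computed alike, in the order of their median reaction energies; each gives that median and the median of how far the bonds have come at the saddle points: a retro-Diels-Alder loss of dinitrogen from the bicyclic adduct of an azine and an alkene, 196 steps: -35.2 kcal/mol, 39%; a 1,3-dipolar cycloaddition of a sulfine (a thiocarbonyl oxide) to an alkene, 299 steps: -30.6 kcal/mol, 37%; this step's class, 44 steps: +8.6 kcal/mol, 62%.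

Over the steps of this step's class the bond in C7-O1's place is the further along at the saddle point in 100 of every 100, the one in S3-C9's place in 0; in 0 the two are level or no call can be made; in this step C7-O1 is the further along. On a next step of this step's class allow for one point to either side of the class's median: eight of ten or more of its steps lie within that. With the geometries unchanged, a better level, ωB97M-V/def2-TZVP, gives this step a barrier of 39.8 kcal/mol and a reaction energy of +16.4 kcal/mol. At ωB97M-V/def2-TZVP the median reaction energy for this step's class would be about +18 kcal/mol in place of +8.6 kcal/mol. At ωB97M-V/def2-TZVP the median reaction energy for the 1,3-dipolar cycloaddition of a sulfine to an alkene would be about -27 kcal/mol in place of -30.6 kcal/mol.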